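Begin with what the drawing puts on the reacting atoms: `C[Si:9](C)(C)[O:3]/[CH:7]=[CH:1]\[C:8](c1ccncc1)=[O:2]>>C[Si:9](C)(C)[O:2]/[C:8](c1ccncc1)=[CH:1]\[CH:7]=[O:3]`.

The step drawn here, read from left to right, is a 1,5-shift of a silyl group between the two oxygens of a silyl enol ether of a 1,3-dicarbonyl compound.

Si9 carries three methyl groups, and its fourth bond goes to O3. O3 sits on C7, a carbon with one hydrogen. C7 is double-bonded to C1, which also carries one hydrogen. C1 is joined by a single bond to C8, the carbonyl carbon of a ketone, with O2 as its oxygen. The other substituent on C8 is a pyridine ring, attached through the ring carbon opposite its nitrogen. That six-membered ring has no atom among the bonds that change.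

The reactant therefore has one oxygen bearing silicon, O3, and one bearing none, O2, with a chain of three carbons, C7, C1 and C8, between them. The two ends of that chain carry different groups: C7 a hydrogen, C8 the pyridine ring. So the two oxygens are not equivalent, and reactant and product are different molecules.

One bond forms and one breaks: O2-Si9 forms and O3-Si9 breaks, with the three methyl groups staying on silicon. Along the chain, C8-C1 rises to a double bond and C7-O3 rises to a double bond. O2-C8 drops to a single bond and C1-C7 drops to a single bond. No bond to hydrogen changes, and the two molecules are isomers.

What is new in the product is an aldehyde at C7 and a silyl enol ether oxygen on C8, which still bears the pyridine ring.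

Electronic energies in the gas phase, barriers from the reactant at its lowest located minimum; both levels on geometries from B3LYP-D3(BJ)/def2-SVP. -1.3 kcal/mol: by so much this step's barrier moves from M06-2X/def2-TZVP, 12.1 kcal/mol, to ωB97M-V/def2-TZVP, 10.8 kcal/mol. Eight of ten of the 49 steps of its class computed alike show a move between -1.9 kcal/mol and -0.8 kcal/mol, with a median of -1.4 kcal/mol: this step lies inside that span. Add the class's median to a barrier at M06-2X/def2-TZVP: in eight of ten or more of these steps the sum lay within 0.6 kcal/mol of the barrier at ωB97M-V/def2-TZVP; on a next step of the class allow for as much. On this step itself 12.1 kcal/mol with the median added gives 10.7 kcal/mol, 0.1 kcal/mol from the 10.8 kcal/mol at ωB97M-V/def2-TZVP: within that allowance.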